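Where on the way from left to right does the saddle point of this step lie: `CC[N+:1](=[CH2:9])[B-:4](F)(F)[CH2:5]/[CH:6]=[CH:2]/C>>CC[N:1]([CH2:9][C@@H:2](C)[CH:6]=[CH2:5])[B:4](F)F`?

As drawn, from left to right, this step is a transfer of the allyl group from boron to the imine carbon within the adduct of an allylborane with an imine, over a ring of six, giving an aminoborane.

I start with the left side. N1 carries an ethyl group, a double bond to C9, and B4, and it has a formal plus charge. B4 carries two fluorines and C5, and it has a formal minus charge. From C5 the chain runs to C6. A double bond joins C6 to C2, which bears a methyl group.

Now the right side. C2 is bonded to C9, and B4 has lost C5. So C2-C9 forms and C5-B4 breaks. C6-C5 rises to a double bond. C2-C6 drops to a single bond. N1-C9 drops to a single bond.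

That gives me my questions. How long are the forming and breaking bonds at the saddle point? How far has each come?

I fix my yardstick from the ends of the path: C5-B4 measuring 1.64 Å at the reactant end of the path and C2-C9 measuring 1.55 Å at the product end of the path. The six reacting atoms form a ring at the transition state, and its shape is a chair. This saddle point has a single imaginary frequency of 395i cm-1. Inside that ring I find C2-C9 at 2.06 Å and C5-B4 at 1.83 Å at the transition state.

Next, how far each bond has come. Bond orders are Wiberg bond orders in the IAO basis and charges are IAO charges, at B3LYP-D3(BJ)/def2-SVP. C2-C9 has made 44% of its change in bond order at the transition state, and C5-B4 has made 32% of its change in bond order. The two forming and breaking bonds have made 38% of their change in bond order on average.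

What are the bonds of the allyl chain doing meanwhile? I read C6-C5 with a bond order of 1.33 and C2-C6 with a bond order of 1.42. And the two bonds at nitrogen? Here I read N1-C9 with a bond order of 1.38 and N1-B4 with a bond order of 0.87.

What happens to the charge on the imine carbon? The calculation has -0.06 e on C9 at the reactant end of the path and -0.10 e on C9 at the transition state.

Back to where the saddle point lies. The transition state is early. The path has a single stage.

Now I want the height of the climb. What follows is free energy (harmonic, 1 M) at ωB97M-V/def2-TZVP on geometries from B3LYP-D3(BJ)/def2-SVP in the gas phase, with each barrier counted from the reactant at its lowest located minimum, wherever nothing else is named. For this step the calculation finds a 10.2 kcal/mol barrier in free energy (harmonic, 1 M) above the reactant at its lowest located minimum at ωB97M-V/def2-TZVP//B3LYP-D3(BJ)/def2-SVP in the gas phase.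

Where does the step end? It ends with a reaction energy of -22.5 kcal/mol in free energy (harmonic, 1 M) between the reactant and the product, each at its lowest located minimum at ωB97M-V/def2-TZVP//B3LYP-D3(BJ)/def2-SVP in the gas phase.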